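Which bonds have to be made and broken in `CC(C)O[C@H:2]1[CH:1]=[CH:8][CH2:3]1>>CC(C)O/[CH:2]=[CH:1]/[CH:8]=[CH2:3]`, and how high is the barrier of this step?

The step drawn here, read from left to right, is an electrocyclic ring opening of a cyclobutene.

One bond has to break: C2-C3, the ring bond between the carbon that bears oxygen and the methylene carbon. No pair of atoms that is apart in the reactant becomes bonded in the product, and the other changes lie between atoms already joined. C2-C1 rises to a double bond. C8-C3 rises to a double bond. C1-C8 drops to a single bond.

Now the reactant, atom by atom. Its four ring atoms run C2, C1, C8, C3 and back to C2. C1 and C8 carry the ring's one double bond and one hydrogen each. C3 is a methylene carbon with two hydrogens. C2 is the one substituted ring atom: it bears one hydrogen and the oxygen of an isopropoxy group, and it is a stereocentre as drawn. That oxygen links C2 to the central carbon of the isopropyl group, which carries two methyl groups. The isopropoxy group has no bond among those that change, and its oxygen stands on C2 on both sides of the arrow. Every hydrogen also stays on its carbon, so reactant and product are isomers.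

The product is an open chain of four carbons, a diene with no stereocentre. C2 now bears the isopropoxy oxygen and one hydrogen as part of a double bond, and C3 is a methylene end. Across C2-C1 the oxygen and C8 are drawn trans.

Barriers from the reactant at its lowest located minimum, in electronic energy, in the gas phase, on geometries optimised at B3LYP-D3(BJ)/def2-SVP.

From B3LYP-D3(BJ)/def2-SVP to B3LYP-D3(BJ)/def2-TZVP this step's barrier goes from 23.1 kcal/mol to 21.9 kcal/mol: by -1.2 kcal/mol.

Of its class 208 steps are computed alike: for them that move has a median of -2.1 kcal/mol, and eight of ten lie between -2.4 kcal/mol and -1.6 kcal/mol: this step lies over the upper end of that span.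

In eight of ten or more of these steps the class's median, added to the barrier at B3LYP-D3(BJ)/def2-SVP, gave the barrier at B3LYP-D3(BJ)/def2-TZVP to within 0.5 kcal/mol: on a next step of the class computed alike allow for that much.

For this step the sum is 21.0 kcal/mol and the barrier at B3LYP-D3(BJ)/def2-TZVP 21.9 kcal/mol: 0.9 kcal/mol apart, outside the allowance.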